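I take the drawing: `COC(=O)C[C:8]1=[C:2](Cl)[CH2:4][S:1](=O)(=O)[CH2:9]1>>COC(=O)C[C:8]([C:2](Cl)=[CH2:4])=[CH2:9].O=[S:1]=O`. The reactant is a five-membered ring. A chlorine atom sits on C2. A methylene arm carrying the ester group sits on C8. C2 and C8 are the two ring carbons joined by the double bond. S1, with its two oxygens, sits between the methylene carbons C4 and C9. Neither substituent stands on C4 or C9.

Now the bonds. C4-S1 and C9-S1 break. C4-C2 rises to a double bond. C8-C9 rises to a double bond. C2-C8 drops to a single bond. S1 leaves with its oxygens as sulfur dioxide.

As drawn, from left to right, this step is a cheletropic loss of sulfur dioxide from a 3-sulfolene to a diene.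

The forecaster pictured both carbon-sulfur bonds breaking together. It reasoned that the substituents stood away from the breaking bonds. It expected a barrier close to that of the unsubstituted parent, with some help from the forming diene. The forecaster judged that the step would trade two carbon-sulfur bonds for one extra carbon-carbon pi bond. It reasoned that the conjugation of the diene would leave that trade uphill.

I need a number now, so I fix the convention: the level is ωB97M-V/def2-TZVP//B3LYP-D3(BJ)/def2-SVP in the gas phase and the energies are given in electronic energy, unless something else is named; a barrier is counted from the reactant at its lowest located minimum. The calculation finds a barrier in electronic energy above the reactant at its lowest located minimum at ωB97M-V/def2-TZVP//B3LYP-D3(BJ)/def2-SVP in the gas phase that comes to 35.4 kcal/mol. The blind forecast of 33.0 kcal/mol for the barrier in electronic energy above the reactant at its lowest located minimum at ωB97M-V/def2-TZVP//B3LYP-D3(BJ)/def2-SVP in the gas phase lies 2.4 kcal/mol under the calculated value.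

I keep the saddle point and change the kind of energy. Adding zero-point energy gives a barrier in electronic energy with zero-point energy above the reactant at its lowest located minimum at ωB97M-V/def2-TZVP//B3LYP-D3(BJ)/def2-SVP in the gas phase that comes to 33.8 kcal/mol. Enthalpy gives a barrier in enthalpy above the reactant at its lowest located minimum at ωB97M-V/def2-TZVP//B3LYP-D3(BJ)/def2-SVP in the gas phase that comes to 33.9 kcal/mol. Free energy gives a barrier in free energy (harmonic, 1 atm) above the reactant at its lowest located minimum at ωB97M-V/def2-TZVP//B3LYP-D3(BJ)/def2-SVP in the gas phase that comes to 34.0 kcal/mol. I change the standard state and get a barrier in free energy (harmonic, 1 M) above the reactant at its lowest located minimum at ωB97M-V/def2-TZVP//B3LYP-D3(BJ)/def2-SVP in the gas phase that comes to 34.0 kcal/mol.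

Grimme's treatment of low modes places each vibration's entropy between that of a harmonic oscillator and that of a free rotor, the softer the vibration the closer to the rotor, while zero-point energy and enthalpy stay harmonic. With it I have a barrier in free energy (low modes after Grimme, 1 atm) above the reactant at its lowest located minimum at ωB97M-V/def2-TZVP//B3LYP-D3(BJ)/def2-SVP in the gas phase that comes to 33.8 kcal/mol. The other standard state gives a barrier in free energy (low modes after Grimme, 1 M) above the reactant at its lowest located minimum at ωB97M-V/def2-TZVP//B3LYP-D3(BJ)/def2-SVP in the gas phase that comes to 33.8 kcal/mol.

Next I hold the geometries and change the method. The barrier in electronic energy above the reactant at its lowest located minimum in the gas phase, always with the saddle point and the minima on both sides as optimised at B3LYP-D3(BJ)/def2-SVP, comes to 19.8 kcal/mol at B3LYP-D3(BJ)/def2-SVP, 31.7 kcal/mol at ωB97X-D/6-311+G(d,p), 30.1 kcal/mol at ωB97X-D/def2-SVP and 35.4 kcal/mol at ωB97M-V/def2-TZVP. Set against B3LYP-D3(BJ)/def2-SVP, ωB97X-D/6-311+G(d,p)//B3LYP-D3(BJ)/def2-SVP raises the barrier, counted from the reactant at its lowest located minimum, by 11.8 kcal/mol, both in electronic energy in the gas phase. Set against B3LYP-D3(BJ)/def2-SVP, ωB97X-D/def2-SVP//B3LYP-D3(BJ)/def2-SVP raises the barrier, counted from the reactant at its lowest located minimum, by 10.3 kcal/mol, both in electronic energy in the gas phase.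

Solvent comes last. Going from the gas phase to a conductor-like polarizable continuum model of toluene at B3LYP-D3(BJ)/def2-SVP, in electronic energy, raises the barrier, counted from the reactant at its lowest located minimum, by 1.2 kcal/mol. Going from the gas phase to the SMD (solvation model based on density) continuum model of toluene at B3LYP-D3(BJ)/def2-SVP, in electronic energy, raises the barrier, counted from the reactant at its lowest located minimum, by 1.5 kcal/mol. Going from the gas phase to a conductor-like polarizable continuum model of acetonitrile at B3LYP-D3(BJ)/def2-SVP, in electronic energy, raises the barrier, counted from the reactant at its lowest located minimum, by 1.9 kcal/mol. Going from the gas phase to the SMD (solvation model based on density) continuum model of acetonitrile at B3LYP-D3(BJ)/def2-SVP, in electronic energy, raises the barrier, counted from the reactant at its lowest located minimum, by 2.3 kcal/mol.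

Now I go where the step leads. The path ends with a reaction energy in electronic energy between the minima at the two ends of the path at ωB97M-V/def2-TZVP//B3LYP-D3(BJ)/def2-SVP in the gas phase that comes to 11.4 kcal/mol. I also note a reaction energy in electronic energy between the minima at the two ends of the path at B3LYP-D3(BJ)/def2-SVP in the gas phase that comes to -1.2 kcal/mol. Last comes a reaction energy in electronic energy between the separate, relaxed molecules of the two sides at ωB97M-V/def2-TZVP//B3LYP-D3(BJ)/def2-SVP in the gas phase that comes to 18.6 kcal/mol. The blind forecast of 15.0 kcal/mol for the reaction energy in electronic energy between the separate, relaxed molecules of the two sides at ωB97M-V/def2-TZVP//B3LYP-D3(BJ)/def2-SVP in the gas phase lies 3.6 kcal/mol under the calculated value.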